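The forecaster's first thought on seeing `CO[c:7]1[cH:2][cH:3]c(=O)o[cH:5]1.CS[C:1]#[C:9]C>>CO[C:7]1=[CH:2][C@H:3]2C(=O)O[C@@H:5]1[C:9](C)=[C:1]2SC` was that the ring of the first molecule would offer four carbons to the two carbons of the triple bond. As drawn, from left to right, this step is a Diels-Alder reaction of a 2-pyrone with an alkyne. Partner A is `CO[c:7]1[cH:2][cH:3]c(=O)o[cH:5]1`, which bears C2, C3, C5 and C7, and partner B is `C[C:9]#[C:1]SC`, which bears C1 and C9.

What can be read off the drawing? C3 stands next to the ring carbonyl, C5 stands next to the ring oxygen, and C7 carries the methoxy group. In partner B, C1 carries the methylthio group and C9 carries the methyl group. Two bonds form, C3-C1 and C5-C9. The drawn product has double bonds at C2-C7 and C1-C9, and C3 and C5 are its bridgehead carbons.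

Which of the two new bonds should be the shorter at the saddle point? The forecaster reasoned that the ring carbonyl would pull electron density away from C3 and C5. It reasoned that the sulfur lone pair would feed the triple bond and put the greatest nucleophilic density on C9. The forecaster concluded that C9 would pair best with C5 and that C3-C1 would trail because C1 would be the less nucleophilic end. C5-C9 should therefore be the shorter forming bond, and C3-C1 should be the longer one.

How high should the climb be? The forecaster argued that the step would have to disrupt the stabilisation of the pyrone ring and bend a linear alkyne. It reasoned that the methoxy group would raise the barrier somewhat. It also reasoned that the pairing of the two partners would bring the barrier down from what those costs alone would demand.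

Where should the transition state lie along the path? The forecaster reasoned that a moderately exergonic step would place it centrally.

Now the calculation, beginning with the geometry. The path runs in one stage. The optimised saddle point has C3-C1 measuring 2.50 Å at the transition state. The forecast of 2.50 Å for C3-C1 is exactly the calculated value and counts as a hit. For the other forming bond, the same structure has C5-C9 measuring 2.12 Å. The forecast of 2.12 Å for C5-C9 is exactly the calculated value and counts as a hit. The finished bonds give the scale, with C3-C1 measuring 1.53 Å at the product end of the path and C5-C9 measuring 1.53 Å.

How high is the climb? What follows is electronic energy at ωB97M-V/def2-TZVP on geometries from B3LYP-D3(BJ)/def2-SVP in the gas phase wherever nothing else is named, with each barrier counted from the complex of the two partners. The barrier in electronic energy above the complex of the two partners in the gas phase, always with the saddle point and the minima on both sides as optimised at B3LYP-D3(BJ)/def2-SVP, comes to 24.7 kcal/mol at B3LYP-D3(BJ)/def2-SVP, 26.5 kcal/mol at B3LYP/6-31G(d), 25.4 kcal/mol at B3LYP-D3(BJ)/def2-TZVP, 22.3 kcal/mol at PBE0-D3(BJ)/def2-SVP and 27.0 kcal/mol at ωB97M-V/def2-TZVP. The blind forecast of 26.0 kcal/mol for the barrier in electronic energy above the complex of the two partners at ωB97M-V/def2-TZVP//B3LYP-D3(BJ)/def2-SVP in the gas phase lies 1.0 kcal/mol under the calculated value and counts as a hit.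

Where do the two ends of the path stand against each other? The calculation arrives at a reaction energy of -41.3 kcal/mol in electronic energy between the minima at the two ends of the path at ωB97M-V/def2-TZVP//B3LYP-D3(BJ)/def2-SVP in the gas phase.

What does reshaping the two molecules cost at the saddle point? Partner A needs 19.2 kcal/mol of electronic energy to distort partner A into its transition-state shape at B3LYP-D3(BJ)/def2-SVP in the gas phase. Partner B needs 16.0 kcal/mol of electronic energy to distort partner B into its transition-state shape at B3LYP-D3(BJ)/def2-SVP in the gas phase. Once the two meet in those shapes, the computed result is an electronic interaction energy of -18.0 kcal/mol between the two distorted partners at the transition state at B3LYP-D3(BJ)/def2-SVP in the gas phase.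

How far have the bonds come at the saddle point? By bond order is meant the Wiberg bond order in the IAO basis, by charge the IAO charge, at B3LYP-D3(BJ)/def2-SVP. The forming bonds appear as C3-C1 with a bond order of 0.22 at the transition state and C5-C9 with a bond order of 0.38. Inside the ring of partner A stand C2-C7 with a bond order of 1.37 and C3-C2 with a bond order of 1.44. The same ring also holds C7-C5 with a bond order of 1.28, and the triple bond of partner B appears as C1-C9 with a bond order of 2.33. C3-C1 stands at 23% of its change in bond order, and C5-C9 stands at 39% of its change in bond order. On average the two forming bonds stand at 31% of their change in bond order. The two forming bonds give a synchronicity of 0.74 at the transition state. The blind forecast that the transition state would be central does not hold: the transition state is early.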